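Bonds to sort out in `C=[C:2]=[CH:7][N:9](C)[C:5](C)=O>>C=[C:2]([C:5](C)=O)/[CH:7]=[N:9]/C`: C5-C2 has to be made and N9-C5 has to be broken. A class means here the same pattern of bonds that form, break or change their order, between the same elements; its members are steps of two public data sets, computed anew.

The reactant is an allene with an amide nitrogen on one end: a terminal methylene, then C2, then C7, three carbons in a row joined by two double bonds. C2 is the central allene carbon. It carries no hydrogen and no substituent, just its two double bonds, one to the methylene and one to C7. C7 carries one hydrogen and N9. N9 is the amide nitrogen, with three single bonds: to C7, to a methyl group and to C5. C5 is the carbonyl carbon of an acetyl group, and it bears the carbonyl oxygen and a methyl group beside N9.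

Now the changes. N9-C5 breaks and the acetyl group leaves the nitrogen. C5-C2 forms and the same acetyl group is attached to the central allene carbon. Two further bonds change order: C7-C2 drops to a single bond and N9-C7 rises to a double bond. The hydrogen on C7, both methyl groups and the carbonyl oxygen stay on the atoms that carried them, and the double bond from C2 to the terminal methylene stays as drawn. At the saddle point C2, C7, N9 and C5 form a ring of four atoms.

New in the product are a ketone carbonyl attached directly to C2 and an imine, with N9 bearing just its methyl group beside the double bond to C7.

Counted from the minimum at the reactant end of the path: electronic energies, gas phase, geometries from B3LYP-D3(BJ)/def2-SVP throughout. This step's barrier is 46.7 kcal/mol at M06-2X/def2-TZVP and 44.8 kcal/mol at ωB97M-V/def2-TZVP: it moves by -1.9 kcal/mol. The class's own record, 196 steps computed alike: a median move of -1.6 kcal/mol, eight of ten from -2.2 kcal/mol to 0.0 kcal/mol: this step lies inside that span. Add the class's median to a barrier at M06-2X/def2-TZVP: in eight of ten or more of these steps the sum lay within 1.6 kcal/mol of the barrier at ωB97M-V/def2-TZVP; on a next step of the class allow for as much. For this step the sum is 45.1 kcal/mol and the barrier at ωB97M-V/def2-TZVP 44.8 kcal/mol: 0.3 kcal/mol apart, within the allowance; with nothing added the two barriers lie 1.9 kcal/mol apart; this step is one of the 196 steps counted.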